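Notes for later, kept to what the structures and the calculation give.

Start from the drawing, `CC/[CH:8]=[N+:3](/C)[O-:9].CN(C)C(=O)[C:6]#[CH:1]>>CC[C@@H:8]1[N:3](C)[O:9][C:6](C(=O)N(C)C)=[CH:1]1`, and go through it group by group. C8 carries an ethyl group and one hydrogen, and it is double-bonded to N3. N3 bears a methyl group and O9, with a formal positive charge on N3 and a formal negative charge on O9. In the other molecule, C1 is the terminal carbon with its hydrogen, and C6 carries the dimethylamide group. C1-C6 is drawn as a triple bond.

As drawn, from left to right, this step is a 1,3-dipolar cycloaddition of a nitrone to an alkyne.

Two bonds form, C8-C1 and O9-C6. C8-N3 drops to a single bond, and C1-C6 is drawn double in the product. The product has a five-membered ring of C8, N3, O9, C6 and C1, with the ethyl group on C8, the methyl group on N3 and the dimethylamide group on C6. At the saddle point the reacting atoms form a ring of five atoms.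

The saddle point and the minima on both sides were optimised at B3LYP-D3(BJ)/def2-SVP, in the gas phase. B3LYP/6-31G(d) and M06-2X/6-31G(d) enter as single points on those geometries. How high is this saddle point above the separated molecules? How far does that number differ from one level to the next? And what happens to the reaction energy?

The setting, unless another is named: electronic energy, B3LYP-D3(BJ)/def2-SVP, the gas phase, with a barrier measured from the separated molecules.

Both single-point levels use the same basis set, and I take them one after the other. With B3LYP-D3(BJ)/def2-SVP as the reference, B3LYP/6-31G(d)//B3LYP-D3(BJ)/def2-SVP gives a barrier, counted from the separated molecules, that is 7.2 kcal/mol higher, in electronic energy in the gas phase. For the second single-point level, with B3LYP-D3(BJ)/def2-SVP as the reference, M06-2X/6-31G(d)//B3LYP-D3(BJ)/def2-SVP gives a barrier, counted from the separated molecules, that is 2.4 kcal/mol higher, in electronic energy in the gas phase.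

Now the barriers themselves. With the saddle point and the minima on both sides kept as optimised at B3LYP-D3(BJ)/def2-SVP, the barrier in electronic energy above the separated molecules in the gas phase comes to 4.4 kcal/mol at B3LYP-D3(BJ)/def2-SVP, 11.6 kcal/mol at B3LYP/6-31G(d) and 6.8 kcal/mol at M06-2X/6-31G(d).

Then the whole step, from the separate molecules on the left to the product on the right. The calculation assigns the step a -50.0 kcal/mol reaction energy between the separate, relaxed molecules of the two sides, in electronic energy at B3LYP-D3(BJ)/def2-SVP in the gas phase. The first single-point level assigns it a -44.1 kcal/mol reaction energy between the separate, relaxed molecules of the two sides, in electronic energy at B3LYP/6-31G(d)//B3LYP-D3(BJ)/def2-SVP in the gas phase. The second assigns it a -56.1 kcal/mol reaction energy between the separate, relaxed molecules of the two sides, in electronic energy at M06-2X/6-31G(d)//B3LYP-D3(BJ)/def2-SVP in the gas phase. Outside that comparison, for steps of this kind the more reliable ωB97M-V/def2-TZVP puts the reaction energy about 5 kcal/mol higher than M06-2X/6-31G(d) does, which would make it about -51 kcal/mol for this step. For steps of this kind ωB97M-V/def2-TZVP puts the barrier about 3 kcal/mol higher than M06-2X/6-31G(d) does, which would make it about 10 kcal/mol for this step.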